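`O=c1o[cH:5][c:1](C(F)(F)F)[cH:4][cH:2]1.CO[C:9]#[CH:7]`

What happens when this pyrone meets an alkyne that carries a methoxy group, and how high is the climb?

Let us start with what the drawing shows. In the pyrone ring, C5 carries a hydrogen and is bonded to the ring oxygen, and its neighbour C1 bears the trifluoromethyl group. C4 links C1 to C2, and C2 stands next to the carbonyl carbon. On the alkyne, C9 bears the methoxy group and C7 bears a hydrogen. Here is the reaction as drawn: `O=c1o[cH:5][c:1](C(F)(F)F)[cH:4][cH:2]1.CO[C:9]#[CH:7]>>CO[C:9]1=[CH:7][C@H:2]2C(=O)O[C@@H:5]1[C:1](C(F)(F)F)=[CH:4]2`. The step drawn here, read from left to right, is a Diels-Alder reaction of a 2-pyrone with an alkyne. Two bonds form, C2-C7 and C5-C9. In the product the ester group bridges C2 and C5.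

From the structures one would expect the methoxy group on C9 to make C7 the nucleophilic end of the alkyne. The forecaster mistakenly expected the ring carbonyl group to make C2 the electron-poor end of the diene, when in fact it makes the far end, C5, the electron-poor one. From that mistaken premise the forecaster reasoned that C7 would attack C2 first and that C5-C9 would come second. The forecaster expected a single transition state with no zwitterionic intermediate, so the path should run in one stage. The forecaster pictured that transition state as central. The forecaster thought the pyrone would be a demanding partner for an alkyne. It reasoned that the methoxy and trifluoromethyl groups should ease the barrier.

Now follow the path. Barriers are counted from the complex of the two partners; unless something else is named they are given in electronic energy, in the gas phase, at B3LYP-D3(BJ)/def2-SVP. By bond order is meant the Wiberg bond order in the IAO basis, by charge the IAO charge.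

Where does the transition state lie on the way? The transition state comes at 37% of the stretch of the path in which the bonds change. The atoms to watch are C2, C7, C5 and C9. At 37% of the stretch of the path in which the bonds change the electronic energy at B3LYP-D3(BJ)/def2-SVP in the gas phase is 24.7 kcal/mol above the complex of the two partners, with C2-C7 at 2.36 Å (bond order 0.28), C5-C9 at 2.13 Å (0.34).

How far have the forming bonds got at that saddle point? The blind forecast that the transition state would be central does not hold: the two forming bonds have made 32% of their change in bond order at the transition state, on average: by that measure (under 40% early, over 60% late) it is early; where it lies on the way, in per cent of the stretch, is another measure.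

How high is the climb? The calculation gives a barrier in electronic energy above the complex of the two partners at ωB97M-V/def2-TZVP//B3LYP-D3(BJ)/def2-SVP in the gas phase that comes to 26.9 kcal/mol. Beside it stands a barrier in electronic energy above the complex of the two partners at B3LYP-D3(BJ)/def2-SVP in the gas phase that comes to 24.7 kcal/mol. The blind forecast of 23.0 kcal/mol for the barrier in electronic energy above the complex of the two partners at B3LYP-D3(BJ)/def2-SVP in the gas phase lies 1.7 kcal/mol under the calculated value and counts as a hit.

Where along the stretch does each new bond pass the middle of its change? C2-C7 reaches half of its change at 52% of the stretch of the path in which the bonds change, and C5-C9 reaches half of its change at 46% of that stretch. The blind forecast that C2-C7 would change before C5-C9 along the path has the numbers leaning against it: they put C5-C9 ahead, though not by enough on every measure for a firm call.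

And the shape of the path? The forecast that the path would run in one stage holds: the path runs in one stage.

The bonds to read once more are C2-C7 and C5-C9. At 99% of the stretch of the path in which the bonds change the electronic energy at B3LYP-D3(BJ)/def2-SVP in the gas phase is 24.0 kcal/mol below the complex of the two partners, with C2-C7 at 1.70 Å (bond order 0.91), C5-C9 at 1.55 Å (0.93). The point at 99% of that stretch is not the path's end: its energy stands 16.8 kcal/mol above the minimum at the product end of the path. The step comes with a reaction energy of -40.8 kcal/mol in electronic energy between the minima at the two ends of the path at B3LYP-D3(BJ)/def2-SVP in the gas phase.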